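Student: How high is the barrier of this rearrangement, and how far apart are the carbons at the transition state?

Let us begin with what the forecaster could see. It had the two drawn structures, the reactant `CCC(=O)[C@:5](C)([CH2:4][CH:8]=[CH2:2])[CH:1]=[CH2:7]` and the product `CCC(=O)/[C:5](C)=[CH:1]\[CH2:7][CH2:2][CH:8]=[CH2:4]`, the list of bonds that change, and the level and medium. It had no energy, no distance and no bond order from the calculation.

The drawings themselves say this. C5 carries a methyl group, the propanoyl group, a vinyl group that begins at C1, and an allyl group that begins at C4. C4-C5 breaks and C2-C7 forms. C5-C1 rises to a double bond and so does C8-C4. C1-C7 drops to a single bond, and C2-C8 drops to a single bond as well. The six reacting carbons make up a ring of six atoms at the transition state, a chair.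

Now the reasoning from these drawings. The forecaster reasoned that the methyl and acyl groups on C5 should stabilise partial radical or allylic character there. It reasoned that this would stretch both changing bonds beyond those of an unsubstituted parent, and that C4-C5 should be stretched further than C2-C7. The two unsubstituted terminal carbons were expected to have no such help. For the energy, the forecaster argued that the carbonyl group could conjugate with the emerging C5-C1 double bond. That conjugation and the stabilisation at C5 were expected to bring the barrier below that of the plain parent diene. The forecaster judged that the transition state would be central.

Next, the geometry of the saddle point. The optimised structure has a C2-C7 distance of 2.21 Å at the transition state, on the way to a C2-C7 distance of 1.55 Å at the product end of the path. The blind forecast of 2.15 Å for C2-C7 at the transition state came out 0.06 Å too short, which counts as a hit. The other bond starts from a C4-C5 distance of 1.56 Å at the reactant end of the path and reaches a C4-C5 distance of 2.14 Å at the transition state. For this length, the forecast of 2.28 Å for C4-C5 came out 0.14 Å too long, which counts as a hit. The guess that C4-C5 would be stretched further than C2-C7 did not hold, however: C2-C7 is the longer bond at the transition state.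

How far have the bonds come? A word on definitions is needed here: the charges are IAO charges and the bond orders are of Wiberg's kind, in the IAO basis, at B3LYP-D3(BJ)/def2-SVP. In these terms C2-C7 stands at 38% of its change in bond order at the transition state, and C4-C5 stands at 56% of its change in bond order. For the pair, on average the two forming and breaking bonds stand at 47% of their change in bond order. The blind forecast that the transition state would be central holds: this is a central transition state.

That leaves your question about the height. The convention is this: barriers are counted from the minimum at the reactant end of the path; unless something else is named they are given in electronic energy with zero-point energy, in the gas phase, at ωB97M-V/def2-TZVP//B3LYP-D3(BJ)/def2-SVP. The reaction as a whole comes with a -2.3 kcal/mol reaction energy in electronic energy with zero-point energy between the minima at the two ends of the path at ωB97M-V/def2-TZVP//B3LYP-D3(BJ)/def2-SVP in the gas phase. The climb to the saddle point is a 33.6 kcal/mol barrier in electronic energy with zero-point energy above the minimum at the reactant end of the path at ωB97M-V/def2-TZVP//B3LYP-D3(BJ)/def2-SVP in the gas phase. On the height, then, the blind forecast of 28.0 kcal/mol for the barrier in electronic energy with zero-point energy above the minimum at the reactant end of the path at ωB97M-V/def2-TZVP//B3LYP-D3(BJ)/def2-SVP in the gas phase came out 5.6 kcal/mol too low.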